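`[CH2:10]=[CH:2][CH:3]=[CH2:4].O=C1C=CC(=O)[CH:5]=[C:11]1Cl`
`[CH2:10]=[CH:2][CH:3]=[CH2:4].O=C1C=C(Cl)C(=O)[CH:9]=[CH:1]1`

I start with what is drawn. Chlorine sits on C11, and that is the only substituent on any reacting carbon. The partners are the diene `[CH2:10]=[CH:2][CH:3]=[CH2:4]` and the chlorinated ring `O=C1C=CC(=O)C(Cl)=C1`. I fix the labels now. C10 and C4 are the diene ends, and C2 and C3 are its inner carbons. The ring has six atoms, two carbonyl groups and two carbon-carbon double bonds. C1-C9 carries only hydrogens. C5-C11 carries one hydrogen, on C5, and the chlorine, on C11. Each of these four carbons has a carbonyl carbon as its ring neighbour.

That gives a fork between two sites. At C1-C9, the new bonds are C10-C1 and C4-C9: `[CH2:10]=[CH:2][CH:3]=[CH2:4].O=C1C=C(Cl)C(=O)[CH:9]=[CH:1]1>>O=C1C=C(Cl)C(=O)[C@@H:9]2[CH2:4][CH:3]=[CH:2][CH2:10][C@H:1]12`. At C5-C11, the new bonds are C10-C11 and C4-C5: `[CH2:10]=[CH:2][CH:3]=[CH2:4].O=C1C=CC(=O)[CH:5]=[C:11]1Cl>>O=C1C=CC(=O)[C@H:5]2[CH2:4][CH:3]=[CH:2][CH2:10][C@@:11]12Cl`. Two bonds form on every path. C2-C3 rises to a double bond, and C10-C2, C3-C4 and the ring double bond under attack drop to single bonds. Each site has two paths with the same bonds and different names. At C1-C9, path 1 is endo and path 2 is exo. At C5-C11, path 3 is endo and path 4 is exo. At each transition state, the reacting atoms form a ring of six atoms.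

The forecaster reasoned that a new bond to C11 would cost more. It reasoned that C10 would have to push in against the chlorine and that C11 would end up quaternary. The forecaster expected that both paths at C1-C9 would have lower barriers than both paths at C5-C11. It thought that the endo approach would gain an interaction with the carbonyl carbons that the exo approach would lack. The forecaster expected that endo would lie below exo at each site. The expected sequence would be path 1, path 2, path 3, path 4.

What follows is electronic energy at ωB97M-V/def2-TZVP on geometries from B3LYP-D3(BJ)/def2-SVP in the gas phase wherever nothing else is named, with each barrier counted from the separated molecules. The blind forecast that the barriers would rise in the order path 1, path 2, path 3 and path 4 does not hold: in rising order of the barrier in electronic energy above the separated molecules at ωB97M-V/def2-TZVP//B3LYP-D3(BJ)/def2-SVP in the gas phase: path 1, 12.5 kcal/mol; path 3, 14.3 kcal/mol; path 2, 15.4 kcal/mol; path 4, 17.1 kcal/mol.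

Now I walk to each transition state in turn. Bond orders are Wiberg bond orders in the IAO basis, at B3LYP-D3(BJ)/def2-SVP.

I take path 2 now. C10-C1 stands at 35% of its change in bond order at the transition state of path 2, and C4-C9 stands at 33% of its change in bond order. At the transition state of path 2, C10-C1 and C4-C9 are about equally far along. On average the two forming bonds stand at 34% of their change in bond order at the transition state of path 2.

Next I move to the chlorinated site, with path 3. C10-C11 stands at 28% of its change in bond order at the transition state of path 3, and C4-C5 stands at 44% of its change in bond order. C4-C5 is further along than C10-C11 at the transition state of path 3. On average the two forming bonds stand at 36% of their change in bond order at the transition state of path 3.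

Path 4 uses that site too, under the exo name. C10-C11 stands at 30% of its change in bond order at the transition state of path 4, and C4-C5 stands at 41% of its change in bond order. On average the two forming bonds stand at 36% of their change in bond order.

Path 1 remains, back at the site with only hydrogens. C10-C1 stands at 35% of its change in bond order at the transition state of path 1, and C4-C9 stands at 32% of its change in bond order. C10-C1 and C4-C9 are about equally far along at the transition state of path 1. On average the two forming bonds stand at 34% of their change in bond order at the transition state of path 1.

Now I set the two endo paths side by side. They share a name and differ in site. Path 1 is favoured over path 3, of the paths computed. The gap is plain: the barrier in electronic energy above the separated molecules at ωB97M-V/def2-TZVP//B3LYP-D3(BJ)/def2-SVP in the gas phase of path 1 lies 1.8 kcal/mol below that of path 3. Next I pair the two names at one site. The barrier in electronic energy above the separated molecules at ωB97M-V/def2-TZVP//B3LYP-D3(BJ)/def2-SVP in the gas phase of path 1 lies 2.9 kcal/mol below that of path 2. Then comes the remaining pair, across both site and name. The barrier in electronic energy above the separated molecules at ωB97M-V/def2-TZVP//B3LYP-D3(BJ)/def2-SVP in the gas phase of path 1 lies 4.6 kcal/mol below that of path 4.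

What separates the four saddle points? I ask how evenly the two new bonds progress. In rising order of the synchronicity at the transition state: path 3, 0.78; path 4, 0.85; path 1, 0.97, and path 2, 0.98, about the same. Where do they stand on the way to the product? The transition state is early in all four paths.

Then I look at the products. Two paths lead to each skeleton, with its chlorine on a ring double bond or on a ring-fusion carbon. In rising order of the reaction energy in electronic energy between the separate, relaxed molecules of the two sides at ωB97M-V/def2-TZVP//B3LYP-D3(BJ)/def2-SVP in the gas phase: path 3, -46.0 kcal/mol, and path 4, -46.0 kcal/mol, and path 1, -45.2 kcal/mol, and path 2, -45.2 kcal/mol, about the same.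

One check remains, on the method behind the geometries. I set down a barrier of 9.1 kcal/mol in electronic energy above the separated molecules at B3LYP-D3(BJ)/def2-SVP in the gas phase on path 2. Beside it stands a barrier of 7.7 kcal/mol in electronic energy above the separated molecules at B3LYP-D3(BJ)/def2-SVP in the gas phase on path 3. Next comes a barrier of 10.9 kcal/mol in electronic energy above the separated molecules at B3LYP-D3(BJ)/def2-SVP in the gas phase on path 4. I end with a barrier of 6.0 kcal/mol in electronic energy above the separated molecules at B3LYP-D3(BJ)/def2-SVP in the gas phase on path 1.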